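What changes in the step `C=C[C:2]#[N+:1][O-:9].C[C:6](C(F)(F)F)=[O:4]>>C=C[C:2]1=[N:1][O:9][C@:6](C)(C(F)(F)F)[O:4]1`, and what correction does its barrier take?

The ring of atoms in which the bonds change is, at the saddle point, a ring of five: C2, N1, O9, C6 and O4. The step drawn here, read from left to right, is a 1,3-dipolar cycloaddition of a nitrile oxide to a carbonyl group.

One molecule, `C=C[C:2]#[N+:1][O-:9]`, is the nitrile oxide. Its reacting atoms form an open chain: C2 is triple-bonded to N1, and N1 is bonded to O9. N1 carries a positive formal charge and O9 a negative one. C2 also bears a vinyl group, while N1 bears only C2 and O9. The other molecule, `C[C:6](=[O:4])C(F)(F)F`, is a ketone. Its carbonyl carbon, C6, bears a methyl group and a trifluoromethyl group and is double-bonded to O4, which bears no further group.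

Two bonds form, and each joins one end of the nitrile oxide to one end of the carbonyl group. C2-O4 forms between the nitrile oxide carbon and the carbonyl oxygen. O9-C6 forms between the nitrile oxide oxygen and the carbonyl carbon. C2-N1, a triple bond as drawn, becomes a double bond, and O4-C6 drops to a single bond. As drawn, no bond within the vinyl, methyl or trifluoromethyl groups changes.

What is new in `C=C[C:2]1=[N:1][O:9][C@:6](C)(C(F)(F)F)[O:4]1` is a ring that closes through C2, N1, O9, C6 and O4. C2 now bears O4, the vinyl group and a double bond to N1. C6 now bears O4, O9, the methyl group and the trifluoromethyl group, and it is a stereocentre as drawn. N1 and O9 carry no formal charge.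

Both barriers count from the separated molecules, at B3LYP-D3(BJ)/def2-SVP, with geometries and harmonic frequencies of that level, as ideal gases at 298.15 K and 1 atm each; in this class two molecules meet at the saddle point. From electronic to Gibbs free energy a barrier adds three changes: zero-point energy, thermal enthalpy, and entropy times minus the temperature. In electronic energy 5.2 kcal/mol, in free energy 19.6 kcal/mol: this reaction's correction comes to +14.4 kcal/mol. Two molecules become one unit at the saddle point, so free motion turns into vibration: the entropy term alone comes to +14.2 kcal/mol. 47 reactions of the class are counted: their median correction is +13.7 kcal/mol, and four of five run from +12.7 kcal/mol to +14.8 kcal/mol; here it lies inside that range. A margin of 1.1 kcal/mol around the electronic barrier plus 13.7 kcal/mol took in at least four in five of these reactions: keep it for a further reaction. 5.2 kcal/mol plus 13.7 kcal/mol makes 18.9 kcal/mol; computed: 19.6 kcal/mol; the gap, 0.7 kcal/mol, lies inside the margin.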